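`C=C/[CH:9]=[CH:7]\[CH:5]=[CH:3]/[CH2:1]C(OC)OC>>C=C[CH2:9]/[CH:7]=[CH:5]\[CH:3]=[CH:1]\C(OC)OC`

`C=C/[CH:9]=[CH:7]\[CH:5]=[CH:3]/[CH2:1]c1ccoc1>>C=C[CH2:9]/[CH:7]=[CH:5]\[CH:3]=[CH:1]\c1ccoc1`

The two reactions drawn here belong to one class: read from left to right, each is a [1,5]-sigmatropic hydrogen shift.

The single change between the two structures is the group on C1, an atom at which a bond breaks in the reaction. In the dimethoxymethyl member this group is a carbon bearing one hydrogen and two methoxy groups. In the 3-furyl member it is a furan ring, joined to C1 through a ring carbon that has no bond to the ring oxygen. The furan ring has five atoms, four carbons and one oxygen. Each reactant is an open-chain triene: a terminal vinyl unit is attached to C9, C9 is double-bonded to C7, C7 is singly bonded to C5, C5 is double-bonded to C3, and C3 is joined to the methylene carbon C1, which holds H1. In both reactions the H1-C1 bond breaks and the H1-C9 bond forms. C3-C5 and C7-C9 each drop to a single bond, while C1-C3 and C5-C7 each rise to a double bond. No bond within either group forms or breaks. Each product is a conjugated diene running from C7 to C1, with the group of its member on the end carbon C1. C9 is now a methylene carbon between C7 and the vinyl unit.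

For either member a barrier is the height above the reactant at its lowest located minimum; the barriers are given at B3LYP-D3(BJ)/def2-SVP, in the gas phase, all of them; both kinds of energy rest on the geometries computed at B3LYP-D3(BJ)/def2-SVP, and the harmonic frequencies are computed there too; gaps of 1.0 kcal/mol or less are left uncalled; 298.15 K and 1 atm, ideal gas, are the conditions of the free energies.

In electronic energy the calculation gives 39.3 kcal/mol for the dimethoxymethyl member and 36.4 kcal/mol for the 3-furyl member; the 3-furyl member's is the lower by 2.9 kcal/mol.

The dimethoxymethyl member comes to a barrier of 37.0 kcal/mol in free energy, the 3-furyl member to one of 35.0 kcal/mol; the 3-furyl member's is the lower by 2.0 kcal/mol.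

The dimethoxymethyl member's barrier moves by -2.3 kcal/mol from electronic energy to free energy, the 3-furyl member's by -1.4 kcal/mol; with its sign, as the 3-furyl member's barrier less the dimethoxymethyl member's, the gap reads -2.9 kcal/mol and then -2.0 kcal/mol: a move of 0.9 kcal/mol.

For the 243 pairs counted in this class, which 139 reactions make up, a single barrier moves by a median of 1.7 kcal/mol, the gap of a pair by a median of 0.3 kcal/mol, signs left aside; eight of ten gaps stay within 0.7 kcal/mol; 113 of the pairs have a gap that is called in electronic energy: in free energy the order is kept in 102 of these, turned round in none and too close to call in 11; this pair is one of those counted.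

Where a further pair of the class comes in, the gap in electronic energy carries over to free energy as it is, within 0.7 kcal/mol in eight cases of ten; the barriers themselves move at least twice as far: 1.7 kcal/mol in the median against 0.3 kcal/mol; none of these numbers says how accurate the harmonic treatment is.

With 0.9 kcal/mol, the move of this pair's gap lies beyond the allowance of 0.7 kcal/mol; and the order stands: the lower barrier is the 3-furyl member's in electronic energy and in free energy.

How often such an estimate holds was counted on some computed cases of the class; for further cases it may hold less often.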